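`C/[N:1]=[C:8](C)/[CH:3]=[CH:9]\[O:7][SiH:2](C)C>>C[N:1](/[C:8](C)=[CH:3]\[CH:9]=[O:7])[SiH:2](C)C`

`C/[N:1]=[C:8](C(F)(F)F)/[CH:3]=[CH:9]\[O:7][SiH:2](C)C>>C[N:1](/[C:8](C(F)(F)F)=[CH:3]\[CH:9]=[O:7])[SiH:2](C)C`

Each of the two reactions drawn here, read from left to right, is a 1,5-shift of a silyl group from oxygen to nitrogen.

Same in the methyl member and the trifluoromethyl member: a chain of five atoms, N1, C8, C3, C9, O7, with a methyl group on N1 and Si2 bonded to O7. Si2 carries one hydrogen and two methyl groups, and these stay on it throughout. Each reactant is an imine at N1-C8, joined through C8-C3 to a silyl enol ether, whose carbon-carbon double bond is C3-C9.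

Bonds, for both: N1-Si2 forms and O7-Si2 breaks. In the same step, N1-C8 drops to a single bond, C8-C3 rises to a double bond, C3-C9 drops to a single bond and C9-O7 rises to a double bond.

The one change is the group on C8: a methyl group in the methyl member, a trifluoromethyl group in the trifluoromethyl member. C8 is bonded directly to N1, the atom that gains Si2, and C8 itself is in neither N1-Si2 nor O7-Si2.

Each product is an enamine with Si2 on its nitrogen, N1. Its double bond runs from C8 to C3, and C9 with O7 is now an aldehyde.

One set of geometries, from B3LYP-D3(BJ)/def2-SVP, serves both levels; electronic energy and the gas phase hold for every barrier here; gaps of 1.0 kcal/mol or less are left uncalled; for either member a barrier is the height above the reactant at its lowest located minimum.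

At M06-2X/def2-TZVP, the methyl member has a barrier of 9.3 kcal/mol and the trifluoromethyl member one of 6.2 kcal/mol; the trifluoromethyl member's is the lower by 3.1 kcal/mol.

The methyl member comes to a barrier of 9.0 kcal/mol at ωB97M-V/def2-TZVP, the trifluoromethyl member to one of 5.4 kcal/mol; between the two lies a gap of 3.6 kcal/mol, the trifluoromethyl member being the lower.

From M06-2X/def2-TZVP to ωB97M-V/def2-TZVP the methyl member's barrier moves by -0.3 kcal/mol and the trifluoromethyl member's by -0.8 kcal/mol: the gap (the trifluoromethyl member's barrier less the methyl member's) goes from -3.1 kcal/mol to -3.6 kcal/mol and so moves by 0.5 kcal/mol.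

With 72 pairs of 62 reactions of this class counted, the same change of level moves a barrier by 1.3 kcal/mol in the median and a pair's gap by 0.4 kcal/mol, sizes without sign; eight of ten gaps move by 0.7 kcal/mol or less; the order that is called at M06-2X/def2-TZVP, in 51 pairs, stands at ωB97M-V/def2-TZVP in 50, is turned round in none and is too close to call in 1; this pair is among those counted.

Where a further pair of the class comes in, the gap at ωB97M-V/def2-TZVP is usually found within 0.7 kcal/mol of the gap at M06-2X/def2-TZVP; the barriers themselves move at least twice as far: 1.3 kcal/mol in the median against 0.4 kcal/mol; what is counted is how the change of level carries through a pair, not the error of either level.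

This pair's own move of the gap, 0.5 kcal/mol, lies within the 0.7 kcal/mol of eight in ten; the trifluoromethyl member has the lower barrier at M06-2X/def2-TZVP and at ωB97M-V/def2-TZVP alike: the order holds.

How often such an estimate holds was counted on some computed cases of the class; for further cases it may hold less often.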